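`Br[C:7]([CH:9]=[CH2:4])=[CH2:3].FC(F)(F)c1cccc(C[CH:8]=[O:5])c1`

Notes to self, start with the drawing. The diene has four carbons in a row: C3 and C4 are its bare methylene ends, C7 is the inner carbon that carries the bromine, and C9 is the inner carbon with one hydrogen. The other partner has its reacting atoms in the aldehyde group, C8 double-bonded to O5. C8 carries a hydrogen and a methylene link to a benzene ring, and that ring has a trifluoromethyl group meta to the link.

The step as drawn: `Br[C:7]([CH:9]=[CH2:4])=[CH2:3].FC(F)(F)c1cccc(C[CH:8]=[O:5])c1>>FC(F)(F)c1cccc(C[C@@H:8]2[CH2:4][CH:9]=[C:7](Br)[CH2:3][O:5]2)c1`

As drawn, from left to right, this step is a hetero-Diels-Alder reaction of a diene with a heterodienophile.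

Reading the two sides against each other, two bonds form: C4-C8 and C3-O5. C8-O5 drops to a single bond, and so do C4-C9 and C7-C3, while C9-C7 rises to a double bond. The new ring in the product runs C8, C4, C9, C7, C3, O5, so it has six atoms, with the bromine still on C7. At the saddle point the reacting atoms form a ring of six atoms, and the shape is endo.

The saddle point and the minima on both sides were optimised at B3LYP-D3(BJ)/def2-SVP. Every other level here is a single point on those geometries. How high is the barrier at the geometry's own level, and what does each single point give?

From here on, energies are given in electronic energy at B3LYP-D3(BJ)/def2-SVP in the gas phase and a barrier is counted from the separated molecules, unless something else is named. The calculation finds a 16.6 kcal/mol barrier at B3LYP-D3(BJ)/def2-SVP in the gas phase, in electronic energy, above the separated molecules. The first single point gives a 28.6 kcal/mol barrier at B3LYP/6-31G(d)//B3LYP-D3(BJ)/def2-SVP in the gas phase, in electronic energy, above the separated molecules. The second comes out at a 15.5 kcal/mol barrier at PBE0-D3(BJ)/def2-SVP//B3LYP-D3(BJ)/def2-SVP in the gas phase, in electronic energy, above the separated molecules.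

Now the reaction energies, in the same order of levels. The geometry's own level has a -29.8 kcal/mol reaction energy at B3LYP-D3(BJ)/def2-SVP in the gas phase, in electronic energy, between the separate, relaxed molecules of the two sides. Next comes a -24.2 kcal/mol reaction energy at B3LYP/6-31G(d)//B3LYP-D3(BJ)/def2-SVP in the gas phase, in electronic energy, between the separate, relaxed molecules of the two sides. The second single point yields a -38.3 kcal/mol reaction energy at PBE0-D3(BJ)/def2-SVP//B3LYP-D3(BJ)/def2-SVP in the gas phase, in electronic energy, between the separate, relaxed molecules of the two sides.

How large is the shift in the barrier at the first single point? Set against B3LYP-D3(BJ)/def2-SVP, B3LYP/6-31G(d)//B3LYP-D3(BJ)/def2-SVP raises the barrier, counted from the separated molecules, by 12.0 kcal/mol; both barriers are in electronic energy in the gas phase.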